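As drawn, the reactant `[H]/N=[C:5]1/C[CH:8]=[C:9](C)[O:3]1` is a five-membered ring in which O3 links two carbons of different kind. C5 carries an exocyclic imine nitrogen and is joined to a ring methylene group. C9 carries a methyl group and is doubly bonded to C8, which bears one hydrogen and is joined to the same methylene group. In the product `[H]/N=[C:5]1/C[CH:8]1[C:9](C)=[O:3]` the oxygen is outside the ring: C5, the methylene carbon and C8 make up a three-membered ring, the imine remains on C5, and C8 carries an acetyl group built from C9, its methyl group and O3. Four bonds are involved. C5-O3 breaks and C5-C8 forms, C9-O3 rises to a double bond, and C9-C8 drops to a single bond. The reacting atoms C5, O3, C9 and C8 make up a ring of four atoms at the transition state.

The forecaster reasoned that the ring-opened oxygen would be steadied by C9 becoming a carbonyl carbon, and that C5 would be held by the imine nitrogen. It therefore expected the carbon-oxygen bond to stretch before the carbon-carbon bond began to close. The forecaster pictured an open, allyl-like region between the two events, and it judged that this separation should count as a path in two stages. The forecaster thought the small ring with its exocyclic double bond would cost more than the new ketone returns, so it expected a late transition state. From the same cost and the loss of conjugation the forecaster inferred that the barrier should be high.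

Two conventions are needed for the walk along the path. On the energies, unless something else is named, an energy here is an electronic energy at B3LYP-D3(BJ)/def2-SVP in the gas phase, and a barrier is counted from the minimum at the reactant end of the path. On the bonds, the bond orders are of Wiberg's kind, in the IAO basis and the charges are IAO charges.

The place to look near the reactant end is the pair of distances from C5, one to O3 and one across the ring to C8: at 3% of the stretch of the path in which the bonds change the electronic energy at B3LYP-D3(BJ)/def2-SVP in the gas phase is 15.7 kcal/mol above the minimum at the reactant end of the path, with C5-C8 at 2.24 Å (bond order 0.01), C5-O3 at 1.49 Å (0.88). The next thing to watch is which of these two contacts holds C5 in the middle of the stretch, where at 51% of that stretch the energy is 53.7 kcal/mol, with C5-C8 at 2.20 Å (bond order 0.16), C5-O3 at 2.26 Å (0.24).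

Where the saddle point lies is settled by a further result of the calculation: the transition state comes at 61% of the stretch of the path in which the bonds change. On its character, the blind forecast that the transition state would be late does not hold: judged by how far the bond changes have come, the transition state is central. The state of the two bonds there is also given: at the transition state, C5-O3 is further along than C5-C8.

The timing of each bond can be located separately. For the bond to oxygen, C5-O3 reaches half of its change at 32% of the stretch of the path in which the bonds change. For the ring-closing bond, C5-C8 reaches half of its change at 75% of that stretch. On the sequence, the blind forecast that C5-O3 would change before C5-C8 along the path holds: along the path C5-O3 changes before C5-C8. On the way the path is divided, the forecast that the path would run in two stages does not hold: along the path the bonds change in one stage.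

What remains is the height of the climb. The calculation gives a barrier of 55.4 kcal/mol in electronic energy above the minimum at the reactant end of the path at B3LYP-D3(BJ)/def2-SVP in the gas phase. A single-point energy on the same geometries gives a barrier of 57.7 kcal/mol in electronic energy above the minimum at the reactant end of the path at ωB97M-V/def2-TZVP//B3LYP-D3(BJ)/def2-SVP in the gas phase. On that height, the blind forecast of 47.0 kcal/mol for the barrier in electronic energy above the minimum at the reactant end of the path at B3LYP-D3(BJ)/def2-SVP in the gas phase came out 8.4 kcal/mol too low.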